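A methyl ester group and an acetoxy group stand on or next to the reacting atoms of the step `COC(=O)[C:4]1=[CH:2][C@H:3]2C[C@@H](OC(C)=O)[C@@H:7]1[O:5][C:1]2=O>>COC(=O)[C:4]1=[CH:7][C@H](OC(C)=O)C[CH:3]=[CH:2]1.O=[C:1]=[O:5]`. As drawn, from left to right, this step is a retro-Diels-Alder loss of carbon dioxide from the bicyclic adduct of a 2-pyrone and an alkene. In the reactant, C3 and C7 are the bridgehead carbons, each with one hydrogen, and three two-atom bridges join them. One bridge is the alkene, with C2 bonded to C3 and C4 bonded to C7; C2 carries a hydrogen and C4 carries the methyl ester group. A second bridge is the lactone unit: the carbonyl carbon C1 is bonded to C3, and the ring oxygen O5 is bonded to C7. The remaining bridge consists of a methylene group on C3 and a carbon bearing the acetoxy group on C7. Two bonds break, C3-C1 and C7-O5, and both run from a bridgehead into the lactone bridge. O5-C1 rises to a double bond, and C1 leaves with O5 and its carbonyl oxygen as the carbon dioxide molecule `O=C=O`. In the six-membered carbocycle, C3-C2 rises to a double bond, C4-C7 rises to a double bond and C2-C4 drops to a single bond. The product `COC(=O)[C:4]1=[CH:7][C@H](OC(C)=O)C[CH:3]=[CH:2]1` is a cyclohexadiene; C3 and C7, stereocentres in the reactant, are alkene carbons there, and the acetoxy-bearing carbon is its one stereocentre. Every barrier here is an electronic energy at B3LYP-D3(BJ)/def2-SVP; the geometries are those optimised in the gas phase, and a solvent model enters by single-point energies on them; every barrier is taken from the reactant at its lowest located minimum. For this step the calculation gives a barrier of 34.2 kcal/mol in the gas phase and of 33.7 kcal/mol in a conductor-like polarizable continuum model of acetonitrile; the shift with the change of medium is -0.5 kcal/mol. With 400 steps of this class counted, eight of ten shifts lie from -2.4 kcal/mol to -0.8 kcal/mol, around a median of -1.8 kcal/mol; this step, itself counted, lies above that span. Where a further step of this class comes in, its barrier in the gas phase less 1.8 kcal/mol stands for the one in the conductor-like model of acetonitrile, in most cases within 1.0 kcal/mol, the farthest that the span runs from its median; the margin takes up the spread of the shift: how near a continuum model comes to a real solvent is another matter; the margin of this class is larger than half of its median shift (1.0 kcal/mol against 1.8 kcal/mol): in eight of ten counted steps the barrier shifts the same way, by -2.4 kcal/mol at one end and -0.8 kcal/mol at the other. On the present step 34.2 kcal/mol less 1.8 kcal/mol comes out at 32.4 kcal/mol, beside 33.7 kcal/mol computed in the conductor-like model of acetonitrile, so that 1.3 kcal/mol lies between the two, outside the margin; had nothing been taken off, only 0.5 kcal/mol would lie between the two: this step is served better without the rule.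

How often such an estimate holds was counted on some computed cases of the class; for further cases it may hold less often.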